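Which bonds change in the step `CC(=O)[N-:4]/[N+:1](C)=[N:7]/C(F)(F)F.C[CH:8]=[CH2:2]>>CC(=O)[N:4]1[N:1](C)[N:7](C(F)(F)F)[C@@H:8](C)[CH2:2]1`, and what does the calculation give for its barrier?

In `CC(=O)[N-:4]/[N+:1](C)=[N:7]/C(F)(F)F` an acetyl group sits on N4, a methyl group on N1 and a trifluoromethyl group on N7; in `[CH2:2]=[CH:8]C` a methyl group and one hydrogen sit on C8, and two hydrogens on C2. The step drawn here, read from left to right, is a 1,3-dipolar cycloaddition of an azimine to an alkene.

N4 bears the formal negative charge and N1 the formal positive charge, and N1 is bonded to both N4 and N7, the end atoms of the chain of three nitrogens. Two bonds form: N7-C8 joins the nitrogen carrying the trifluoromethyl group to the carbon carrying the methyl group, and N4-C2 joins the nitrogen carrying the acetyl group to the methylene end of the alkene. N7-N1 drops to a single bond, and C8-C2 drops to a single bond. The product `CC(=O)[N:4]1[CH2:2][C@H:8](C)[N:7](C(F)(F)F)[N:1]1C` is a ring of five atoms with no formal charge on any atom, and C8 is a stereocentre in it. The transition state is endo, with the methyl group on C8 as the reference group.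

A solvent model enters by single points alone, on the geometries optimised in the gas phase; a barrier is counted from the separated molecules; every barrier here is an electronic energy at B3LYP-D3(BJ)/def2-SVP. From the gas phase to a conductor-like polarizable continuum model of toluene this step's barrier goes from 5.6 kcal/mol to 6.9 kcal/mol, a shift of +1.3 kcal/mol with the change of medium. Among the steps counted for the class, 203 in all, the shifts centre on a median of +2.3 kcal/mol, with eight of ten inside +1.0 kcal/mol to +3.5 kcal/mol; this step belongs to those counted and lies within that span. With a further step of the class in view, the barrier in the gas phase plus 2.3 kcal/mol serves as the estimate of the one in the conductor-like model of toluene, plus or minus 1.3 kcal/mol, the farthest that the span runs from its median; the margin takes up the spread of the shift: how near a continuum model comes to a real solvent is another matter; with 1.3 kcal/mol of margin on 2.3 kcal/mol, eight cases of ten share the sign of the shift, while its size runs from +1.0 kcal/mol to +3.5 kcal/mol. On the present step 5.6 kcal/mol plus 2.3 kcal/mol comes out at 7.9 kcal/mol, beside 6.9 kcal/mol computed in the conductor-like model of toluene, and that leaves 1.0 kcal/mol, inside the margin; had nothing been added, 1.3 kcal/mol would lie between the two. On the same geometries the more reliable ωB97M-V/def2-TZVP gives this step a gas-phase barrier of 13.6 kcal/mol.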